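The bonds to be made and broken carry their atom labels in the reaction as drawn: `O=c1o[cH:2][c:9](C(F)(F)F)[cH:7][cH:4]1.C[C:1]#[C:8]Br>>C[C:1]1=[C:8](Br)[C@@H:4]2C(=O)O[C@H:2]1[C:9](C(F)(F)F)=[CH:7]2`. The step drawn here, read from left to right, is a Diels-Alder reaction of a 2-pyrone with an alkyne. Two bonds form, C4-C8 and C2-C1, and the other four bonds that change keep a bond between their atoms. The pyrone `O=c1[cH:4][cH:7][c:9](C(F)(F)F)[cH:2]o1` is a six-membered ring of five carbon atoms and one oxygen atom. The ring oxygen is bonded to C2, and the carbonyl carbon next to it is bonded to C4. Between C2 and C4 lie C9 and C7, in the ring sequence C2, C9, C7, C4. C2, C7 and C4 each bear one hydrogen, and C9 bears the trifluoromethyl group. The alkyne `C[C:1]#[C:8]Br` has C1 and C8 joined by a triple bond; C1 carries a methyl group and C8 a bromine atom. The bromine-bearing C8 bonds to C4, beside the carbonyl carbon, and the methyl-bearing C1 bonds to C2, beside the ring oxygen. In the pyrone drawn with alternating bonds, C9-C2 and C4-C7 are double bonds and C7-C9 is a single bond. C9-C2 drops to a single bond, C4-C7 drops to a single bond, and C7-C9 rises to a double bond. C8-C1, a triple bond in the alkyne, is a double bond in the product. In the product `C[C:1]1=[C:8](Br)[C@H:4]2[CH:7]=[C:9](C(F)(F)F)[C@@H:2]1OC2=O`, a new ring of six carbon atoms, C2, C1, C8, C4, C7 and C9, is bridged from C2 to C4 by the ester group, and C2 and C4 are now stereocentres, each with one hydrogen. Counted from the separated molecules: electronic energies, gas phase, geometries from B3LYP-D3(BJ)/def2-SVP throughout. The barrier of this step: 18.9 kcal/mol at B3LYP-D3(BJ)/def2-SVP; 24.1 kcal/mol at ωB97M-V/def2-TZVP; the move, +5.2 kcal/mol. Among the 163 steps of its class computed alike the median move is +4.7 kcal/mol; between +4.0 kcal/mol and +7.1 kcal/mol lie eight of ten: this step lies inside that span. Add the class's median to a barrier at B3LYP-D3(BJ)/def2-SVP: in eight of ten or more of these steps the sum lay within 2.4 kcal/mol of the barrier at ωB97M-V/def2-TZVP; on a next step of the class allow for as much. For this step the sum is 23.6 kcal/mol and the barrier at ωB97M-V/def2-TZVP 24.1 kcal/mol: 0.5 kcal/mol apart, within the allowance; taken as it is, the barrier at B3LYP-D3(BJ)/def2-SVP misses that at ωB97M-V/def2-TZVP by 5.2 kcal/mol; this step is one of the 163 steps counted.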